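Let us start with what the forecaster has in front of it: the drawn structures, the bonds that change and the question being asked, while every energy, length and bond order of the calculation stays hidden. We can stand in the same place. On the board we write `COC(=O)C[C@:1]12O[C@H:9]([CH:2]=[CH:5]1)[C:7](C(F)(F)F)=[C:8]2C(F)(F)F>>COC(=O)C[c:1]1o[cH:9][c:7](C(F)(F)F)[c:8]1C(F)(F)F.[CH:5]#[CH:2]`.

As drawn, from left to right, this step is a retro-Diels-Alder loss of an alkyne from a 7-oxanorbornadiene to a furan.

Let us read the left side slowly. C1 carries the methylene of the ester side chain, and it is bonded to the oxygen, to C5 and to C8. C9 carries a hydrogen, and it is bonded to the same oxygen, to C2 and to C7. The oxygen therefore links C1 and C9. C2 and C5 are joined by a double bond, and so are C7 and C8, each of which bears a trifluoromethyl group. Two bonds break, C1-C5 and C9-C2, and the two carbons C2 and C5 leave as acetylene, where C2-C5 rises to a triple bond. On the other side C1, C8, C7, C9 and the oxygen make up the furan ring. In the drawing C1-C8 and C7-C9 each rise to a double bond, and C8-C7 drops to a single bond.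

Now we follow the forecaster through its reasoning. The forecaster reasoned that forming the furan and releasing a small gas would drive the step. It reasoned that bare acetylene would have no substituents to stabilize its triple bond. The forecaster argued that the two trifluoromethyl groups would make the furan electron-poor and that this would weaken its stabilization somewhat. Then the forecaster guessed a single figure for the barrier from that balance.

For the geometry, the forecaster reasoned that the two breaking bonds would differ. The forecaster reasoned that C1 would accommodate a developing electron deficiency or radical character better than C9, given its substituents against the hydrogen on C9. It concluded that C1-C5 would be stretched further at the transition state than C9-C2. The forecaster also reasoned that the cost of making acetylene would be largely balanced by forming the furan, so that the transition state should sit centrally between reactant and products.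

Now we turn to the calculation. Barriers are counted from the reactant at its lowest located minimum; unless something else is named they are given in free energy (low modes after Grimme, 1 atm), in the gas phase, at ωB97M-V/def2-TZVP//B3LYP-D3(BJ)/def2-SVP. Across the two sides of the equation we find a 0.3 kcal/mol reaction energy in free energy (low modes after Grimme, 1 atm) between the separate, relaxed molecules of the two sides at ωB97M-V/def2-TZVP//B3LYP-D3(BJ)/def2-SVP in the gas phase. For the climb the calculation gives a barrier in free energy (low modes after Grimme, 1 atm) above the reactant at its lowest located minimum at ωB97M-V/def2-TZVP//B3LYP-D3(BJ)/def2-SVP in the gas phase that comes to 36.8 kcal/mol. The blind forecast of 36.0 kcal/mol for the barrier in free energy (low modes after Grimme, 1 atm) above the reactant at its lowest located minimum at ωB97M-V/def2-TZVP//B3LYP-D3(BJ)/def2-SVP in the gas phase came out 0.8 kcal/mol too low, which counts as a hit.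

Next we take the geometry, one breaking bond at a time. We begin with C1-C5 measuring 1.56 Å at the reactant end of the path, and the saddle point has C1-C5 measuring 2.15 Å at the transition state. The forecast of 2.25 Å for C1-C5 came out 0.10 Å too long, which counts as a hit. On the other side of the oxygen link we have C9-C2 measuring 1.55 Å at the reactant end of the path, and the optimised saddle point shows C9-C2 measuring 2.13 Å at the transition state. The forecast of 2.10 Å for C9-C2 came out 0.03 Å too short, which counts as a hit.

Lengths are one measure, and we want a second one for how far each bond has come. Here by bond order is meant the Wiberg bond order in the IAO basis, by charge the IAO charge, at B3LYP-D3(BJ)/def2-SVP. The saddle point carries a C1-C5 bond order of 0.38 at the transition state and a C9-C2 bond order of 0.40. For the carbons of the furan ring we write down a C1-C8 bond order of 1.25, a C7-C9 bond order of 1.27 and a C8-C7 bond order of 1.48. The departing pair of carbons has a C2-C5 bond order of 2.48.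

The same two carbons deserve a look for charge. We note C2 with a charge of -0.15 e at the reactant end of the path and C5 with a charge of -0.15 e. Beside these we put C2 with a charge of -0.20 e at the transition state and C5 with a charge of -0.21 e.

Now for the position of the saddle point along the path. C1-C5 has covered 60% of the way to its product bond order, and C9-C2 has covered 59% of the way to its product bond order. On average the two breaking bonds stand at 59% of their change in bond order. C1-C5 and C9-C2 are about equally far along at the transition state. The path has a single stage. The blind forecast that the transition state would be central holds: this is a central transition state.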